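`CC(C)Oc1cc[c:2]([N+:8]#[C-:4])cc1`

Two bonds are in question, C2-C4 and C2-N8, in the reaction `CC(C)Oc1cc[c:2]([N+:8]#[C-:4])cc1>>CC(C)Oc1cc[c:2]([C:4]#[N:8])cc1`. The step drawn here, read from left to right, is a rearrangement of an isocyanide to a nitrile.

What is the starting molecule? It is built on a six-membered benzene ring with two substituents on opposite ring carbons. One is an isopropoxy group: its oxygen is joined to a ring carbon and to the central carbon of an isopropyl unit, which carries two methyl groups. No bond at that end of the molecule changes.

What stands at the reacting end? C2 is the ring carbon opposite the oxygen. Its two ring neighbours are carbons that each bear one hydrogen, and its third bond runs to N8. N8 carries a formal positive charge and is triple-bonded to C4. C4 carries a formal negative charge and bears no further atom, which makes it the end of the chain.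

Which bonds change, then? C2-N8 breaks and C2-C4 forms, both at the same ring carbon. The reaction involves one molecule, and no atom enters from outside. The triple bond between the two labelled atoms of the substituent is drawn on both sides of the arrow, and the ring and the isopropoxy group stand unchanged.

What is new in the product? The new bond is C2-C4: C2 now bears C4, C4 bears C2 and N8, and N8 is the end of the chain. The substituent on the ring is now a cyano group with no formal charges.

Both barriers count from the reactant at its lowest located minimum, at B3LYP-D3(BJ)/def2-SVP in the gas phase, with geometries and harmonic frequencies of that level; in this class one molecule passes through the saddle point. Zero-point energy is what a molecule's vibrations keep at absolute zero; a barrier takes in its change from starting point to saddle point. A correction of -1.6 kcal/mol leads from 41.4 kcal/mol in electronic energy to 39.8 kcal/mol with zero-point energy. In the 192 reactions counted for this class the median correction is -1.6 kcal/mol, four in five from -1.8 kcal/mol to -1.6 kcal/mol. Among these reactions a correction of -1.6 kcal/mol brought the electronic barrier to the one with zero-point energy, within a margin of 0.2 kcal/mol, in at least four cases in five. Here: 39.8 kcal/mol with the median correction, 39.8 kcal/mol by the calculation: 0.0 kcal/mol apart, inside the margin.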